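What did the forecaster have in front of it? Two drawn molecules, the list of bonds that change, the method and the medium. What it lacked was every computed energy, length and bond order. I will walk the same road and then check each stop.

I start with names. In this step partner A is `C[C:3](C#N)=[N+:6]=[N-:8]`, which bears C3, N6 and N8, and partner B is `[CH:7]#[C:5]Cl`, which bears C5 and C7. On partner A, C3 carries a methyl group and a cyano group, and it is joined to N6, which is joined to the terminal N8. On partner B, C5 carries the chlorine and C7 carries the hydrogen. The whole change is `C[C:3](C#N)=[N+:6]=[N-:8].Cl[C:5]#[CH:7]>>C[C@@:3]1(C#N)[N:6]=[N:8][C:5](Cl)=[CH:7]1`. C3-C7 forms. N8-C5 forms. C3, N6, N8, C5 and C7 then sit in one ring, so the product is a five-membered ring with a quaternary C3.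

Now the forecaster's reasoning, kept short. The forecaster pictured a cycloaddition in which both new bonds would be made in one transition state. The forecaster reasoned that the cyano group pulls density away from C3, so that the carbon end of the three-atom unit should be a dampened nucleophile. It thought that chlorine makes C5 the more electrophilic alkyne carbon, and that C7 would be the open end with the larger orbital coefficient. To the forecaster the carbon-carbon contact was the better matched of the two, so it expected C3-C7 to be the shorter of the two forming distances. The nitrogen-carbon contact was expected to be the longer one, since the forecaster thought that the chlorine next to it would stand in the way.

On the barrier, the forecaster judged diazo compounds and terminal alkynes to be moderately willing partners. It reasoned that both partners here are poor in electrons, and that this should weaken the main frontier interaction. The barrier should then sit a little above that of an unsubstituted pair. On position, the forecaster argued that two strong sigma bonds and a new ring would release much energy, so the transition state should come early.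

Now I check, geometry before energy. I ask about the carbon-carbon contact. The optimised saddle point has a C3-C7 distance of 2.27 Å at the transition state. On that distance, the forecast of 2.25 Å for C3-C7 came out 0.02 Å too short, which counts as a hit. For scale I note a C3-C7 distance of 1.50 Å at the product end of the path.

The nitrogen end is my next stop. There the same structure shows an N8-C5 distance of 2.30 Å at the transition state. The forecast of 2.55 Å for N8-C5 came out 0.25 Å too long. This contact ends at an N8-C5 distance of 1.44 Å at the product end of the path.

Is it a true saddle point? The frequencies show a single imaginary frequency of 481i cm-1. As for the course of the path, the path has a single stage.

How much bonding is there already? I fix the terms: by bond order is meant the Wiberg bond order in the IAO basis, by charge the IAO charge, at B3LYP-D3(BJ)/def2-SVP. With that settled, the bond order of C3-C7 at the transition state, 0.27, and that of N8-C5, 0.24, are about the same. In terms of progress, the two forming bonds have made 25% of their change in bond order on average at the transition state. The question of where the saddle point lies on the path: the blind forecast that the transition state would be early holds: the saddle point is early.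

I look at the charge flow between the two molecules. In the calculation, partner A has given up 0.08 e of charge at the transition state.

Only energy is left. I set the convention: unless something else is named, an energy here is an electronic energy at ωB97M-V/def2-TZVP on geometries from B3LYP-D3(BJ)/def2-SVP in the gas phase, and a barrier is counted from the separated molecules. The ring closure comes with a reaction energy in electronic energy between the separate, relaxed molecules of the two sides at ωB97M-V/def2-TZVP//B3LYP-D3(BJ)/def2-SVP in the gas phase that comes to -56.7 kcal/mol. The climb to the saddle point is a barrier in electronic energy above the separated molecules at ωB97M-V/def2-TZVP//B3LYP-D3(BJ)/def2-SVP in the gas phase that comes to 17.2 kcal/mol. For this height, the blind forecast of 18.0 kcal/mol for the barrier in electronic energy above the separated molecules at ωB97M-V/def2-TZVP//B3LYP-D3(BJ)/def2-SVP in the gas phase came out 0.8 kcal/mol too high, which counts as a hit.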